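The bonds to be made and broken are read from the reaction as drawn: `C1CC1[N+:8](=[CH2:5])[O-:3].CCC[C:6]#[N:9]>>CCC[C:6]1=[N:9][CH2:5][N:8](C2CC2)[O:3]1`. As drawn, from left to right, this step is a 1,3-dipolar cycloaddition of a nitrone to a nitrile. The nitrone `[CH2:5]=[N+:8]([O-:3])C1CC1` carries a cyclopropyl ring on N8, which bears the formal positive charge and is double-bonded to the methylene carbon C5; O3, singly bonded to N8, bears the formal negative charge. The nitrile `CCC[C:6]#[N:9]` has a propyl chain on C6, and C6 is triple-bonded to N9. Two bonds form: C5-N9 joins the methylene carbon of the nitrone to the nitrile nitrogen, and O3-C6 joins the nitrone oxygen to the nitrile carbon. In the same step C5-N8 drops to a single bond, and N9-C6 drops to a double bond. The product `CCC[C:6]1=[N:9][CH2:5][N:8](C2CC2)[O:3]1` holds a new five-membered ring of O3, C6, N9, C5 and N8, in which C6 bears the propyl chain, N8 the cyclopropyl ring and C5 two hydrogens; N8 and O3 are now neutral. In this class two molecules meet at the saddle point; its barriers here are measured from the separated molecules, at B3LYP-D3(BJ)/def2-SVP, gas phase, on that level's own geometries and harmonic frequencies. A barrier with zero-point energy is the electronic barrier plus the change in the energy that vibrations retain at absolute zero. This step has an electronic barrier of 13.6 kcal/mol; with zero-point energy it stands at 15.0 kcal/mol: a correction of +1.4 kcal/mol. 55 of this class's steps give a median correction of +1.5 kcal/mol; their middle four fifths span +1.1 kcal/mol to +1.7 kcal/mol; the step told here lies inside that range. For a further step of the class: its electronic barrier plus 1.5 kcal/mol, margin 0.4 kcal/mol: enough in at least four of five counted steps. The rule's answer for this step is 15.1 kcal/mol, the calculated barrier 15.0 kcal/mol; they part by 0.1 kcal/mol: inside the margin.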